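Let me read the drawings before anything else. The hydroxy member runs `O/[N:5]=[CH:3]\[CH:8]=[CH:6]\O>>O[N:5]1[CH:3]=[CH:8][CH:6]1O`. The methyl member runs `C/[CH:6]=[CH:8]/[CH:3]=[N:5]\O>>C[C@H:6]1[N:5](O)[CH:3]=[CH:8]1`. Both chains carry a hydroxyl on N5. N5 is double-bonded to C3, C3 is joined to C8, and C8 is double-bonded to C6. That much is shared. The one thing that differs is the group on C6: a hydroxy group in one, a methyl group in the other. C6 is a reacting atom. It gains a bond. I commit to that placement: the change sits on the atom that closes the ring. C6-N5 forms. C6-C8 drops to a single bond. C3-N5 drops to a single bond. C3-C8 rises to a double bond. The product holds a four-membered ring of N5, C3, C8 and C6.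

I turn to what one would expect from the structures alone. The forecaster reasoned that the hydroxy group would be a strong lone-pair donor on C6. It expected density to flow along the chain toward the nitrogen end. The forecaster argued that this push and pull would stabilize the transition state. It also expected the product to gain from oxygen and nitrogen both sitting on C6. The methyl group was thought to be only a weak donor. The forecaster expected the methyl member to have the higher barrier and the hydroxy member the lower one; it also guessed how wide the gap would be.

The level is ωB97M-V/def2-TZVP//B3LYP-D3(BJ)/def2-SVP in the gas phase and the energies are given in electronic energy, unless something else is named; a barrier is counted from the minimum at the reactant end of the path. The blind forecast that the hydroxy member would have the lower barrier holds: the barrier in electronic energy above the minimum at the reactant end of the path at ωB97M-V/def2-TZVP//B3LYP-D3(BJ)/def2-SVP in the gas phase for the hydroxy member, 57.0 kcal/mol, is lower than that for the methyl member, 64.0 kcal/mol. On the size of the gap, the blind forecast of 3.0 kcal/mol for the gap by which the hydroxy member would lie below the other, both barriers taken in electronic energy above the minimum at the reactant end of the path at ωB97M-V/def2-TZVP//B3LYP-D3(BJ)/def2-SVP in the gas phase, came out 4.0 kcal/mol too small. Member against member, the barrier in electronic energy above the minimum at the reactant end of the path at ωB97M-V/def2-TZVP//B3LYP-D3(BJ)/def2-SVP in the gas phase of the hydroxy member lies 7.0 kcal/mol below that of the methyl member.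

I turn to the two transition states. The bond orders are of Wiberg's kind, in the IAO basis, at B3LYP-D3(BJ)/def2-SVP. The bond to ask about is C6-N5, the one at the changed atom. C6-N5 stands at 50% of its change in bond order at the transition state of the hydroxy member, and C6-N5 stands at 55% of its change in bond order at the transition state of the methyl member. For the position along the path, the transition state is central in both members.

Now the product end. The reaction energy in electronic energy between the minima at the two ends of the path at ωB97M-V/def2-TZVP//B3LYP-D3(BJ)/def2-SVP in the gas phase for the methyl member, 20.4 kcal/mol, and that for the hydroxy member, 20.9 kcal/mol, are about the same.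

One more pair of barriers remains. The hydroxy member has a barrier of 58.8 kcal/mol in electronic energy above the minimum at the reactant end of the path at B3LYP-D3(BJ)/def2-SVP in the gas phase for the hydroxy member. The methyl member has a barrier of 63.1 kcal/mol in electronic energy above the minimum at the reactant end of the path at B3LYP-D3(BJ)/def2-SVP in the gas phase for the methyl member.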